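Student: Starting from `FC(F)(F)OC1=CCOC1`, how does the ring give up two hydrogens as dihydrogen, and how high is the climb?

Tutor: Begin with the groups that stand on the reacting atoms and next to them, and take your time over the drawing, because everything else is built on it. The labelled reactant is `FC(F)(F)O[C:1]1=[CH:2][CH2:6]O[CH2:8]1`. C1 bears the trifluoromethoxy group through its oxygen, and C1 is joined by the double bond to C2. C2 carries one hydrogen of its own. C8 is a methylene carbon next to C1, and C6 is a methylene carbon next to C2. The ring oxygen links C6 to C8. H8 is one of the two hydrogens on C8, and H6 is one of the two hydrogens on C6. So the trifluoromethoxy group stands next to C8, whereas C6 is reached from C1 through C2. The ring has five members. On the right of the arrow stand `FC(F)(F)Oc1ccoc1` and `[H][H]`.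

The step drawn here, read from left to right, is a loss of dihydrogen from a five-membered ring (a 1,4-elimination across the ring).

Now read off which bonds have to change. Two bonds must break, H6-C6 and C8-H8, and one must form, H6-H8. Inside the ring, C6-C2 and C1-C8 gain double-bond character, and C2-C1 drops to a single bond.

What would one expect from these structures alone, with no calculation at hand? The forecaster reasoned that the step would run through one cyclic transition state, with no intermediate on the way. The forecaster argued that the two carbon-hydrogen bonds would have to weaken considerably before the hydrogen-hydrogen bond and the new ring paid back the cost, so the barrier should be high. The forecaster thought that the trifluoromethoxy group on C1 should have a small effect in a transition state with little charge separation, and it reasoned that this group should leave the near-symmetry of the two cleavages intact. The two carbon-hydrogen bonds were expected to lengthen in step. The forecaster reasoned that both would have to stretch considerably before the hydrogens could bond, so the transition state should sit roughly midway along the path.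

Now let us turn to the calculation, and first fix the terms. The level is B3LYP-D3(BJ)/def2-SVP in the gas phase and the energies are given in electronic energy, unless something else is named; a barrier is counted from the minimum at the reactant end of the path. For the strength of each bond, the bond orders are of Wiberg's kind, in the IAO basis.

We walk along the path from the reactant end. At each stop we want the same three things in the molecule: the distance between H6 and H8, the bond from H6 to its carbon, and the bond from H8 to its carbon. Keep your eye on those three.

At 1% of the stretch of the path in which the bonds change the electronic energy at B3LYP-D3(BJ)/def2-SVP in the gas phase is 23.0 kcal/mol above the minimum at the reactant end of the path, with H6-H8 at 1.66 Å (bond order 0.04), H6-C6 at 1.16 Å (0.87), C8-H8 at 1.17 Å (0.86).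

Where along this stretch does the transition state lie? The transition state lies at 37% of the stretch of the path in which the bonds change. The blind forecast that the transition state would be central holds: judged by how far the bond changes have come, the transition state is central.

How high does that transition state stand? The calculation arrives at a 52.6 kcal/mol barrier in electronic energy above the minimum at the reactant end of the path at B3LYP-D3(BJ)/def2-SVP in the gas phase. Beside that figure stands a 56.0 kcal/mol barrier in electronic energy above the minimum at the reactant end of the path at ωB97M-V/def2-TZVP//B3LYP-D3(BJ)/def2-SVP in the gas phase. On the height of the climb, the blind forecast of 47.0 kcal/mol for the barrier in electronic energy above the minimum at the reactant end of the path at B3LYP-D3(BJ)/def2-SVP in the gas phase came out 5.6 kcal/mol too low.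

Next, compare the two carbon-hydrogen bonds that are breaking, one on each side of the ring oxygen. C8-H8 reaches half of its change at 37% of the stretch of the path in which the bonds change, and H6-C6 reaches half of its change at 37% of that stretch. C8-H8 and H6-C6 are about equally far along at the transition state. Along the path C8-H8 and H6-C6 change together. As to the sequence, the blind forecast that the two bonds would change together along the path is left without a verdict here.

And the new bond between the two hydrogens? H6-H8 reaches half of its change at 41% of the stretch of the path in which the bonds change. The blind forecast that the path would run in one stage holds: along the path the bonds change in one stage.

Go on now to a stop beyond the transition state, and look at the same three bonds once more. Ask how close H6 and H8 stand to each other there, and what remains of their ties to C6 and C8.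

At 72% of the stretch of the path in which the bonds change the electronic energy at B3LYP-D3(BJ)/def2-SVP in the gas phase is 38.1 kcal/mol above the minimum at the reactant end of the path, with H6-H8 at 0.79 Å (bond order 0.84), H6-C6 at 1.88 Å (0.11), C8-H8 at 1.88 Å (0.11).

The point at 72% of that stretch is not the path's end: its energy stands 23.9 kcal/mol above the minimum at the product end of the path. The step as a whole comes with a reaction energy of 14.2 kcal/mol in electronic energy between the minima at the two ends of the path at B3LYP-D3(BJ)/def2-SVP in the gas phase.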